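Start at the reactant end, with every bond as drawn in the two reactants. One partner is `N#CC[C:7]#[CH:5]`, a short chain with a cyano group at one end and a carbon-carbon triple bond at the other. C5 is the terminal carbon of that triple bond and carries its own hydrogen. C7 is the inner carbon, joined to the methylene group that leads to the cyano group. The other partner is `C[BH:2]C`, in which boron B2 carries two methyl groups and the hydrogen H2.

Written out, the reaction is `N#CC[C:7]#[CH:5].C[BH:2]C>>C[B:2](C)[C:7](CC#N)=[CH2:5]`.

As drawn, from left to right, this step is a hydroboration of an alkyne by a free monomeric borane, boron and hydrogen adding to one side over four centres.

Compare the two sides of the arrow atom by atom. B2 ends up on C7, so C7-B2 forms. H2 ends up on C5, so C5-H2 forms. H2 has left boron, so B2-H2 breaks. That makes two bonds made and one broken. C7-C5 is drawn as a double bond in the product, and the cyano group is drawn the same on both sides. The product keeps both methyl groups on B2, with C7 as the third carbon on boron. C5 is now a methylene end, carrying the former H2 beside its old hydrogen. The drawing therefore puts boron on the inner carbon and the incoming hydrogen on the terminal one.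

Before any figures, the ground rules. What follows is electronic energy at B3LYP-D3(BJ)/def2-SVP in the gas phase wherever nothing else is named, with each barrier counted from the complex of the two partners. Bond orders are Wiberg bond orders in the IAO basis.

Take the atoms B2, C7 and H2: at 24% of the stretch of the path in which the bonds change the electronic energy at B3LYP-D3(BJ)/def2-SVP in the gas phase is 4.8 kcal/mol above the complex of the two partners, with C7-B2 at 2.02 Å (bond order 0.33), C5-H2 at 2.13 Å (0.04), B2-H2 at 1.23 Å (0.88).

Where along that stretch does the transition state lie? The transition state lies at 37% of the stretch of the path in which the bonds change. How far have the changing bonds come there? Judged by how far the bond changes have come at the transition state, 24% on average (under 40% early, over 60% late), the transition state is early; the per cent of the stretch says where it lies on the way, which is another measure. How high is the climb to that point? The climb comes out as a 5.3 kcal/mol barrier in electronic energy above the complex of the two partners at B3LYP-D3(BJ)/def2-SVP in the gas phase. Beside it stands a 5.7 kcal/mol barrier in electronic energy above the complex of the two partners at ωB97M-V/def2-TZVP//B3LYP-D3(BJ)/def2-SVP in the gas phase.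

Do the two new bonds, C7-B2 and C5-H2, change together or one after the other? Along the path C5-H2 lags behind C7-B2. On the boron side and the hydrogen side, C7-B2 is half changed at 42% of the stretch of the path in which the bonds change, and C5-H2 is half changed at 59% of that stretch.

Then come H2 and its new partner C5: at 74% of the stretch of the path in which the bonds change the electronic energy at B3LYP-D3(BJ)/def2-SVP in the gas phase is 14.5 kcal/mol below the complex of the two partners, with C7-B2 at 1.56 Å (bond order 0.88), C5-H2 at 1.15 Å (0.77), B2-H2 at 1.69 Å (0.16).

The point at 74% of that stretch is not the path's end: its energy stands 37.8 kcal/mol above the minimum at the product end of the path. The calculation gives a reaction energy in electronic energy between the minima at the two ends of the path at B3LYP-D3(BJ)/def2-SVP in the gas phase that comes to -52.3 kcal/mol.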